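How high is the barrier for `CC(=O)/[CH:2]=[CH:8]/[CH:6]=[CH2:5].COCC[CH:3]=[O:1]>>COCC[C@H:3]1[CH2:5][CH:6]=[CH:8][C@@H:2](C(C)=O)[O:1]1`, and what does its transition state look like?

On seeing these two structures the forecaster reasoned that both molecules would be electron-poor, since the acetyl group should withdraw from the diene and the aldehyde carbon should be electrophilic.

As drawn, from left to right, this step is a hetero-Diels-Alder reaction of a diene with a heterodienophile.

Partner A is `[CH2:5]=[CH:6]/[CH:8]=[CH:2]/C(C)=O`, which bears C2, C5, C6 and C8, and partner B is `COCC[CH:3]=[O:1]`, which bears O1 and C3.

Let us read the drawing slowly, atom by atom, as that is all anyone has at this stage. C5 is the methylene end of the chain, and C2 is the carbon at the other end, the one that carries the acetyl group. In the aldehyde, C3 is the carbonyl carbon and O1 is its oxygen. Two bonds form, C5-C3 and C2-O1, and they close a six-membered ring holding O1, C3, C5, C6, C8 and C2. In the product C6-C8 rises to a double bond. C5-C6 drops to a single bond, C8-C2 drops to a single bond and C3-O1 drops to a single bond.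

Now back to the reasoning from the structures alone. The forecaster reasoned that neither frontier pairing would be strongly favorable. It reasoned that an aldehyde with no Lewis acid to polarize it would bring an intrinsic barrier of its own. The forecaster expected the joining of two molecules to add an entropic penalty to the free energy. For the lengths, the forecaster expected C5-C3 to be the shorter forming bond, since two carbons should overlap well and C5 should carry the larger coefficient of the diene. It reasoned that C2-O1 would stay longer, since the acetyl group should encumber C2 and deactivate it toward the oxygen lone pair. The forecaster concluded that the transition state would be central, since both forming bonds should still be beyond their final lengths while the diene should already be flattened toward the product.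

Now we can turn to the calculation, and one convention comes along with it: unless something else is named, an energy here is a free energy (low modes after Grimme, 1 M) at M06-2X/def2-TZVP on geometries from B3LYP-D3(BJ)/def2-SVP in the gas phase and a barrier is counted from the separated molecules.

The climb from the two molecules comes out as a 40.9 kcal/mol barrier at M06-2X/def2-TZVP//B3LYP-D3(BJ)/def2-SVP in the gas phase, in free energy (low modes after Grimme, 1 M), above the separated molecules.

The blind forecast of 30.0 kcal/mol for the barrier in free energy (low modes after Grimme, 1 M) above the separated molecules at M06-2X/def2-TZVP//B3LYP-D3(BJ)/def2-SVP in the gas phase proved 10.9 kcal/mol too low.

For the step as a whole, the balance is a -9.0 kcal/mol reaction energy at M06-2X/def2-TZVP//B3LYP-D3(BJ)/def2-SVP in the gas phase, in free energy (low modes after Grimme, 1 M), between the separate, relaxed molecules of the two sides, and the path runs in one stage.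

Next, the geometry of the saddle point. The optimised structure has C5-C3 measuring 1.97 Å at the transition state; the forecast of 2.05 Å for C5-C3 proved 0.08 Å too long, which counts as a hit.

The new bond to oxygen appears as C2-O1 measuring 2.10 Å.

The forecast of 2.25 Å for C2-O1 proved 0.15 Å too long, which counts as a hit.

For comparison, the finished ring has C5-C3 measuring 1.53 Å at the product end of the path and C2-O1 measuring 1.42 Å.

The motion across the saddle point is a vibration with a single imaginary frequency of 582i cm-1. Within that mode, C5-C3 makes up 77% of the stretching of the two forming bonds in the imaginary mode, and C2-O1 makes up 23% of the stretching of the two forming bonds in the imaginary mode.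

Bond orders come next, and a word on what they are: the charges are IAO charges and the bond orders are of Wiberg's kind, in the IAO basis, at B3LYP-D3(BJ)/def2-SVP.

For the two new bonds, the saddle point holds C5-C3 with a bond order of 0.51 at the transition state and C2-O1 with a bond order of 0.32.

Along the old chain we find C6-C8 with a bond order of 1.43, C5-C6 with a bond order of 1.37 and C8-C2 with a bond order of 1.45, and the aldehyde carbonyl stands as C3-O1 with a bond order of 1.40.

Put as progress, C5-C3 has covered 51% of the way to its product bond order, and C2-O1 has covered 33% of the way to its product bond order.

The two forming bonds have made 42% of their change in bond order on average.

That leaves the position of the saddle point along the path: the blind forecast that the transition state would be central holds: this is a central transition state.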